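You have the reaction in front of you: `COc1cncc(Oc2c(cnc(N(C[CH:7]=[CH2:2])C(=O)NC)[c:9]2)C2CCOCC=2)c1>>C1OCC=C(c2c(Oc3cc(cnc3)OC)[c:9]3c(N(C[C@@H:7]3[CH2:2])C(=O)NC)nc2)C1`. What sits on the reacting atoms? C9 is a pyridine ring carbon drawn as a radical centre, flanked by the carbon bearing the urea nitrogen and the carbon bearing the aryloxy group. That urea nitrogen also carries the allyl group, in which the internal carbon C7 is double-bonded to the terminal carbon C2. Which bonds have to change? C7-C9 forms, and C2-C7 falls to a single bond. As drawn, the step is a five-membered ring closure by an aryl radical on an allyl group.

What should the barrier look like from the structures alone? The forecaster reasoned that a sigma aryl radical would be very reactive, because its unpaired electron would sit in an orbital of high s character. It reasoned that the new bond would cost only an alkene pi bond, so the step should be strongly exothermic and the transition state should be early. The main cost should be the rotation of the allyl group over the ring. The forecaster judged that the conjugated urea nitrogen would stiffen the tether and add a further penalty. An early transition state should have a long forming bond, and the forecaster reasoned that the ring constraint would shorten it slightly.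

Now set the pictures side by side. In the reactant you find a C2-C7 distance of 1.32 Å at the reactant end of the path. The optimised saddle point shows C7-C9 at 2.34 Å in the transition structure and a C2-C7 distance of 1.34 Å in the transition structure. The forecast of 2.32 Å for C7-C9 turned out 0.02 Å too short. In the product you find a C7-C9 distance of 1.51 Å at the product end and a C2-C7 distance of 1.49 Å at the end of the path.

What is the barrier? The measure is gas-phase electronic energy, from the starting minimum. The energies and structures were taken from OrbMol v2, which is a neural network potential. The step needs a 2.2 kcal/mol barrier. The blind guess of 6.0 kcal/mol for the barrier came out 3.8 kcal/mol too high. And the balance of the step? For that you have a reaction energy of -34.5 kcal/mol between the path's two minima. The path began from one initial conformer. The potential imitates ωB97M-V in def2-TZVPD.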